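`C/[N:5]=[C:3](\C(F)F)[N:8]=[N+:4]=[N-:2]`

Start with the carbon in the middle of the drawing, C3. It carries three things: a difluoromethyl group, a double bond to the nitrogen N5, and a single bond to N8, the near end of an azide group. N5 has a methyl group as its other substituent. The difluoromethyl carbon holds two fluorines and one hydrogen. The azide group runs from N8 through N4 to N2, with double bonds drawn along the chain, a formal plus charge on N4 and a formal minus charge on N2. The starting material as a whole is `C/[N:5]=[C:3](\C(F)F)[N:8]=[N+:4]=[N-:2]`, a small open-chain molecule with no ring in it.

Read from one end to the other, the reacting atoms make a chain of five: N5, C3, N8, N4, N2. The reaction joins the two ends of that chain. N5-N2 forms, and that is the one new bond in the drawing. Nothing leaves and nothing comes in, and no bond breaks as drawn: one molecule turns into one isomer, with the same atoms in a new arrangement. In the same step N5-C3 and N8-N4 drop to single bonds and C3-N8 rises to a double bond.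

The product is a five-membered ring of four nitrogens and one carbon, with no formal charges drawn on it: `C[n:5]1[c:3](C(F)F)[n:8][n:4][n:2]1`. The methyl group stays on N5, which is now a ring nitrogen bonded to C3 and N2. The difluoromethyl group stays on C3, the ring carbon, which sits between N5 and N8. The three nitrogens N8, N4 and N2 form an unbroken run along the other side of the ring, and they carry no substituents.

A card of this reaction's class is counted over 34 reactions that we have computed ourselves, each with a path that joins its two ends; each is, as drawn, an azide-tetrazole ring closure; all of them start from an N-methylimidoyl azide. At ωB97M-V/def2-TZVP//B3LYP-D3(BJ)/def2-SVP in the gas phase, all energies are electronic; a barrier counts from the minimum at the reactant end of the path. From 13.6 kcal/mol to 14.0 kcal/mol run the middle eight tenths of the card's barriers; the median of all is 13.8 kcal/mol. The card's test on itself: each member is left out in turn and given the median of the others; the mean absolute error is 0.2 kcal/mol, and 100% of the estimates lie within two kcal/mol. Left out in its turn, this reaction is given 13.8 kcal/mol. Computed for this reaction itself, the barrier is 13.8 kcal/mol. Among the card's barriers this one lies inside the span that holds eight of ten. The estimate came out exactly right, to the tenth; the card's mean error is 0.2 kcal/mol. At the saddle point, N5-N2: between 2.18 Å and 2.20 Å in eight of ten of the card's reactions, 2.19 Å by the card's estimate, 2.19 Å in the calculation. Judged by how far the bond changes have come, the transition state is early.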